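`[Pd+:4]([c:1]1ccc(O)c(C(=O)/C=C(O)/C=C/c2ccc(O)cc2)c1)(<-[P:2](C)(C(C)(C)C)C(C)(C)C)<-[OH:6][B-:5]1([c:3]2ccc(F)cc2)OCCO1`

Next to palladium sit an aryl ring through C1 and the hydroxyl oxygen O6 of a boronate, as the step displays: `[Pd+:4]([c:1]1ccc(O)c(C(=O)/C=C(O)/C=C/c2ccc(O)cc2)c1)(<-[P:2](C)(C(C)(C)C)C(C)(C)C)<-[OH:6][B-:5]1([c:3]2ccc(F)cc2)OCCO1>>[Pd:4]([c:1]1ccc(O)c(C(=O)/C=C(O)/C=C/c2ccc(O)cc2)c1)(<-[P:2](C)(C(C)(C)C)C(C)(C)C)([c:3]1ccc(F)cc1)<-[OH:6][B:5]1OCCO1` Pd4 carries di-tert-butylmethylphosphine through P2. The aryl ring at C1 bears a hydroxyl group and a chain of ketone, enol and alkene that ends in a hydroxyphenyl ring. Boron B5 holds O6, a fluorophenyl ring through C3 and the oxygens of a five-membered ring with an ethylene bridge. What happens here is the transmetalation of an aryl boronate to palladium. This is one step of the cycle, from a complex taken as formed. Pd4-C3 forms and C3-B5 breaks.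

The forecast read palladium as a centre with O6 held opposite C1 and an open site opposite P2, where C3 can swing in with nothing having to leave. It kept O6 on the metal as a tether and pictured a compact four-membered ring of Pd4, O6, B5 and C3, with C3 bridging palladium and boron. An anionic tetrahedral boron donating its aryl group to a cationic metal suggested a moderate barrier, though entry opposite a strong donor phosphine and the ring strain were counted as added cost. It placed the saddle point early to middle along the path, with C3-B5 only partly stretched and Pd4-C3 still clearly longer than its final value. For the end it saw charge separation gone, boron neutral and trigonal with help from its ring oxygens, and a strong new bond from palladium to carbon. Against these gains it set a weaker donor O6 and two neighbouring aryl groups, and it settled on moderate exothermicity.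

The medium is the gas phase, the energy electronic, the zero the starting minimum. The numbers come from OrbMol v2, a neural network potential that learned from ωB97M-V/def2-TZVPD calculations; only one starting conformer was followed. The calculation finds a saddle point 10.9 kcal/mol above the start and a return barrier of 12.6 kcal/mol. The forecast of 15.0 kcal/mol for the barrier was 4.1 kcal/mol too high. Counted from the start, the final form is 1.7 kcal/mol lower. The forecast of -7.0 kcal/mol for end minus start was 5.3 kcal/mol too low. Around Pd4, C3 faces P2 and O6 faces C1 at the saddle point. Pd4-C3 is 2.34 Å before the step, 2.14 Å at the saddle point and 2.03 Å after the step. The guess for the forming bond at the saddle point, 2.24 Å, lay 0.10 Å too long. Before the step C3-B5 is 1.64 Å, at the saddle point 2.01 Å. For the breaking bond at the saddle point the guess was 1.78 Å, 0.23 Å too short. At the saddle point B5-O6 comes to 1.46 Å; it is 1.56 Å before the step and 1.39 Å after the step. Pd4-C1 moves from 1.98 Å through 1.99 Å at the saddle point to 1.98 Å. Pd4-O6 is 2.14 Å before the step and 2.18 Å at the saddle point. The angle C1-Pd4-C3 moves from 102° through 88° at the saddle point to 82°.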